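Which bonds change in the step `COC(=O)[C@@:6]12[C@H](C(=O)C(F)(F)F)C[C@@H:8]([CH:9]=[CH:4]1)[O:1][C:5]2=O>>COC(=O)[C:6]1=[CH:4][CH:9]=[CH:8]C[C@H]1C(=O)C(F)(F)F.O=[C:5]=[O:1]`, and how high is its barrier?

C6 carries the methyl ester group and is bonded to three further carbons: C4, C5 and the ring carbon that bears the trifluoroacetyl group. C5 is a lactone carbonyl carbon, with its carbonyl oxygen and O1 on it. O1 leads on to C8, which bears one hydrogen and is bonded to C9 and to a methylene carbon. That methylene carbon closes the path back to the carbon with the trifluoroacetyl group. C4 and C9 are the two alkene carbons, each with one hydrogen, and C4 is the one bonded to C6. C6 and C8 are therefore the two bridgeheads of a bicyclic skeleton, joined by three bridges of two atoms each: C4 and C9, C5 and O1, and the methylene carbon with the carbon that bears the trifluoroacetyl group. Any two of these bridges make a six-membered ring.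

On the product side, the bridge of C5 and O1 leaves as carbon dioxide. For that, C6-C5 breaks and C8-O1 breaks, in the same step; these are the two bonds that break, and no new bond joins atoms that were apart. O1-C5 rises to a double bond, and C5 then carries two double bonds to oxygen. In the ring that stays behind, C6-C4 rises to a double bond, C9-C8 rises to a double bond, and C4-C9 drops to a single bond. That ring holds a conjugated diene running from C6 to C8. The methyl ester group stays on C6, now an alkene carbon, and the trifluoroacetyl group stays on the saturated ring carbon beside it, which remains a stereocentre.

Each number in a solvent rests on single points at the gas-phase geometries, in electronic energy at B3LYP-D3(BJ)/def2-SVP, and is set against the gas phase; the barrier is counted from the minimum at the reactant end of the path; up to 0.5 kcal/mol counts as about the same. For this loss of carbon dioxide the calculation finds a barrier of 28.8 kcal/mol in the gas phase. For acetonitrile, the conductor-like model lowers the barrier by 1.0 kcal/mol; SMD lowers it by 0.8 kcal/mol. For toluene, the conductor-like model lowers the barrier by 0.4 kcal/mol; SMD lowers it by 0.3 kcal/mol: both count as about the same as in the gas phase. Of the two solvents in the conductor-like model, acetonitrile gives the lower barrier, by 0.6 kcal/mol. By charge is meant the IAO charge. The labelled atoms are, as drawn, the bridgeheads C6 and C8, the alkene carbons C4 and C9, the lactone carbon C5 and the ring oxygen O1; at them C6-C5 and C8-O1 break, C6-C4, C9-C8 and O1-C5 rise to double bonds, and C4-C9 drops to a single bond. Signs aside, the labelled atoms bear about as much charge at the transition state as at the reactant end of the path. Take 100 steps computed alike whose labelled atoms bear about as much charge, signs aside, at the transition state: acetonitrile in the conductor-like model lowers the barrier in 47 of them, leaves it about the same in 35 and raises it in 18; this step is among the 47 with the lower barrier; in SMD acetonitrile lowers this step's barrier. B3LYP-D3(BJ)/def2-SVP puts this step's gas-phase barrier too low: on the same geometries ωB97M-V/def2-TZVP gives 35.8 kcal/mol.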